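`CC(C)[C:9]#[N+:8][O-:4].CO[C:5]#[CH:6]>>CO[c:5]1[c:9](C(C)C)[n:8][o:4][cH:6]1`

`CC(C)[C:9]#[N+:8][O-:4].COC[C:5]#[CH:6]>>COC[c:5]1[c:9](C(C)C)[n:8][o:4][cH:6]1`

The two reactions shown share their class: either one, taken from left to right as drawn, is a 1,3-dipolar cycloaddition of a nitrile oxide to an alkyne.

The single change between the two structures is the group on C5: a methoxy group, bonded through its oxygen, in the methoxy member, and a methoxymethyl group, bonded through its methylene carbon, in the methoxymethyl member. On the left-hand side of each reaction stand two molecules. One is the same in both members: an isopropyl group on C9, a triple bond from C9 to N8, and O4 on N8, with a positive formal charge on N8 and a negative one on O4. The other has a triple bond between C5 and C6, with hydrogen on C6. On the right-hand side stands one molecule, a ring of five atoms in the sequence O4, N8, C9, C5, C6, with no formal charges. In both members the right-hand side has two bonds that the left-hand side lacks, C9-C5 and O4-C6. Gone are the two triple bonds: C9-N8 and C5-C6 are ring bonds on the right. The varied group sits on C5, an atom whose bonds change: on the left at one end of a triple bond, on the right on the ring carbon bonded to C9 and C6.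

One definition serves both members: right-hand side less left-hand side, taken between the separate, relaxed molecules of the two sides; a difference of 1.0 kcal/mol or less is too close to call; above that, the lower reaction energy is the more negative or less positive one; the four reaction energies are computed at B3LYP-D3(BJ)/def2-SVP for the gas phase; the structures of reactants and products were optimised once, at B3LYP-D3(BJ)/def2-SVP, and their harmonic frequencies come from that level too; in the free energies the temperature is 298.15 K and each molecule is an ideal gas at 1 atm; both reactions join two molecules into one; the entropy lost with the free motion of two molecules enters only the free energy, with a plus sign. The reaction energies in electronic energy are -85.3 kcal/mol (the methoxy member) and -83.3 kcal/mol (the methoxymethyl member): the methoxy member is lower in reaction energy by 2.0 kcal/mol. For the reaction energy in free energy the calculation returns -66.2 kcal/mol for the methoxy member and -64.1 kcal/mol for the methoxymethyl member; the difference comes to 2.1 kcal/mol, and the lower value belongs to the methoxy member. The difference, the methoxymethyl member's reaction energy less the methoxy member's, is what a formal exchange would cost or give: the methoxymethyl member's reaction forwards together with the methoxy member's backwards. The shifts from electronic energy to free energy are +19.1 kcal/mol (the methoxy member) and +19.2 kcal/mol (the methoxymethyl member); that takes the difference from +2.0 kcal/mol to +2.1 kcal/mol: a change of 0.1 kcal/mol. For this class the count runs over 101 pairs, which draw on 82 reactions: by size, reaction energies shift by 17.8 kcal/mol in the median and differences change by 0.8 kcal/mol; eight in ten differences change by no more than 1.6 kcal/mol; a lower member can be named in electronic energy in 61 pairs: in free energy the same member is lower in 52, the other in none, and the call is too close in 9; this pair is part of that count. Looking ahead to the next pair of this class, the difference in free energy can be put equal to the one in electronic energy, a rule that is off by 1.6 kcal/mol or less eight times out of ten; in 52 of the 61 ranked pairs the lower member stays the same; the 0.8 kcal/mol of a difference compares with 17.8 kcal/mol for a reaction energy on its own: at least double; whether the harmonic treatment is right in itself, these counts do not say. This pair's own difference changes by 0.1 kcal/mol between the two settings, within the rule's 1.6 kcal/mol; in electronic energy as in free energy, the lower reaction energy belongs to the methoxy member.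

How often such an estimate holds was counted on some computed cases of the class; for further cases it may hold less often.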